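In the reaction `CC(C)(C)[C:5]1=[CH:1][C@@H:7](C)[C:2](=[O:8])[CH2:6]1>>CC(C)(C)[C:5](/[CH:1]=[CH:7]\C)=[CH2:6].[C-:2]#[O+:8]`, a tert-butyl group sits on the alkene carbon C5, a methyl group and a hydrogen sit on the stereocentre C7, and the carbonyl carbon C2 has C7 on one side and the methylene carbon C6 on the other. As drawn, from left to right, this step is a cheletropic loss of carbon monoxide from a cyclic ketone to a diene.

The reactant is a five-membered ring of C5, C1, C7, C2 and C6, with its carbon-carbon double bond between C5 and C1 and with O8 double-bonded to C2. Both ring bonds at the carbonyl carbon are lost: C7-C2 breaks and C6-C2 breaks. C2 leaves its two ring partners and stays bonded to O8 in carbon monoxide, `[C-:2]#[O+:8]`, where C2-O8 is drawn as a triple bond. The four carbons C7, C1, C5 and C6 make up the chain of the diene `[CH2:6]=[C:5](/[CH:1]=[CH:7]\C)C(C)(C)C`: C7-C1 rises to a double bond, C5-C6 rises to a double bond, and C1-C5 drops to a single bond. In the diene the methyl group on C7 is drawn cis to C5, and C6 is the methylene end.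

No structure was relaxed in a solvent model: each such model acts on the gas-phase geometries as they are; the level is B3LYP-D3(BJ)/def2-SVP throughout, and the kind of energy is electronic; every barrier is taken from the reactant at its lowest located minimum. The barrier of this step is 58.6 kcal/mol in the gas phase, 59.8 kcal/mol in a conductor-like polarizable continuum model of toluene, a shift of +1.2 kcal/mol with the change of medium. In the class as counted, 453 steps, the same change of medium shifts the barrier by +1.1 kcal/mol in the median, and by +0.6 kcal/mol to +1.4 kcal/mol in eight of ten; this step, itself counted, lies within that span. As for a further step of this class, add 1.1 kcal/mol to its barrier in the gas phase to estimate the one in the conductor-like model of toluene; the margin that goes with the estimate is 0.5 kcal/mol, the span's greatest distance from the median; the margin takes up the spread of the shift: how near a continuum model comes to a real solvent is another matter. With this step's own numbers the rule reads 58.6 kcal/mol plus 1.1 kcal/mol, or 59.7 kcal/mol; the calculation in the conductor-like model of toluene gives 59.8 kcal/mol, so that 0.1 kcal/mol lies between the two, inside the margin; had nothing been added, 1.2 kcal/mol would lie between the two.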